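Look at the ring with me before anything else. The reactant `Cc1[nH][c:1](O)[cH:6][n:8]1` is a five-membered ring with two nitrogens. C1 carries a hydroxyl group and is bonded to the ring nitrogen that bears a hydrogen. Its neighbour C6 carries H6 and is bonded to N8, the ring nitrogen without a hydrogen. A methyl group sits on the carbon between the two nitrogens. Now the product, `CC1=[N+:8]=[C-:6][C@H:1](O)N1`. What has moved? One atom only. The C6-H6 bond breaks and the C1-H6 bond forms, so the hydrogen passes from one ring carbon to the adjacent one. C1 ends with four single bonds, to the hydroxyl oxygen, to the former H6, to nitrogen and to C6. C6 ends with no hydrogen and is drawn with a negative formal charge beside a positive one on N8. The three reacting atoms, C1, C6 and H6, make a ring of three at the transition state.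

What would you expect from the drawings alone? A forecaster who saw only the structures reasoned that the ring would give up its cyclic conjugation once C1 became tetrahedral. It reasoned that N8 could lend its lone pair to the bare carbon, but it thought that this help would repay only part of the cost. The forecaster concluded that the step should be strongly uphill, so it expected a single bridged transition state lying close to the product. It thought that the hydrogen would have to detach largely from C6 in order to bridge, so it expected the old bond to stretch first, with the new one forming in the same continuous motion. No intermediate was expected, and the forecaster guessed a very high barrier.

Now walk the path. Two conventions come along: by bond order is meant the Wiberg bond order in the IAO basis, by charge the IAO charge, and unless something else is named, an energy here is an electronic energy at B3LYP-D3(BJ)/def2-SVP in the gas phase, and a barrier is counted from the minimum at the reactant end of the path.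

Where does H6 stand once it is between the two carbons? The calculation gives the answer in the middle of the stretch: at 50% of the stretch of the path in which the bonds change the electronic energy at B3LYP-D3(BJ)/def2-SVP in the gas phase is 78.9 kcal/mol above the minimum at the reactant end of the path, with C1-H6 at 1.25 Å (bond order 0.54), C6-H6 at 1.45 Å (0.34). Keep your eye on both distances to H6 and move on toward the product end, where at 77% of that stretch the energy is 76.1 kcal/mol, with C1-H6 at 1.15 Å (bond order 0.78), C6-H6 at 1.78 Å (0.11).

Where on this stretch is the top? In the calculation the transition state comes at 53% of the stretch of the path in which the bonds change. On its position, the blind forecast that the transition state would be late holds: judged by how far the bond changes have come, the transition state is late.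

Do the two bonds to H6 change one after the other? In the calculation C6-H6 reaches half of its change at 40% of the stretch of the path in which the bonds change, and C1-H6 reaches half of its change at 43% of that stretch. On the sequence, the blind forecast that C6-H6 would change before C1-H6 along the path stays open: the calculation does not settle it.

How many stages does the path have? On that point, the forecast that the path would run in one stage holds: the path runs in one stage.

How high is the climb? The calculation gives a barrier of 78.9 kcal/mol in electronic energy above the minimum at the reactant end of the path at B3LYP-D3(BJ)/def2-SVP in the gas phase. On the same geometries it also gives a barrier of 73.7 kcal/mol in electronic energy above the minimum at the reactant end of the path at ωB97M-V/def2-TZVP//B3LYP-D3(BJ)/def2-SVP in the gas phase. As for the height, the blind forecast of 72.0 kcal/mol for the barrier in electronic energy above the minimum at the reactant end of the path at B3LYP-D3(BJ)/def2-SVP in the gas phase came out 6.9 kcal/mol too low.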